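In the reaction `CC(C)(C1CC1)[C:2]#[CH:8].C[B:9](Cl)[Cl:3]>>CC(C)(C1CC1)/[C:2](=[CH:8]/[B:9](C)Cl)[Cl:3]`, the alkyne's terminal carbon C8 carries one hydrogen, while its internal carbon C2 is bonded to a quaternary carbon bearing two methyl groups and a cyclopropyl ring. On the other partner, B9 carries a methyl group and two chlorine atoms. In the product, B9 stands on C8 and Cl3 stands on C2, and boron keeps its methyl group and its other chlorine atom. Reading across the arrow, C8-B9 forms, C2-Cl3 forms and B9-Cl3 breaks. As drawn, from left to right, this step is a haloboration of an alkyne, boron and the halogen adding to one side over four centres.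

How high is the barrier of this step, what reaction energy goes with it, and how far do these numbers differ from level to level? The saddle point and the minima on both sides were optimised at B3LYP-D3(BJ)/def2-SVP, and each further level is a single point on those geometries. Throughout, unless something else is named, an energy here is an electronic energy at B3LYP-D3(BJ)/def2-SVP in the gas phase and a barrier is counted from the separated molecules. For this step, the calculation arrives at a barrier that comes to 8.0 kcal/mol above the separated molecules, in electronic energy at B3LYP-D3(BJ)/def2-SVP in the gas phase. Alongside it stands a reaction energy of -19.3 kcal/mol between the separate, relaxed molecules of the two sides, in electronic energy at B3LYP-D3(BJ)/def2-SVP in the gas phase.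

The single points can be taken one functional after another, and one basis set after another within each functional. What does M06-2X/6-31G(d) give? The step has a barrier that comes to 11.0 kcal/mol above the separated molecules, in electronic energy at M06-2X/6-31G(d)//B3LYP-D3(BJ)/def2-SVP in the gas phase, and with it a reaction energy of -17.8 kcal/mol between the separate, relaxed molecules of the two sides, in electronic energy at M06-2X/6-31G(d)//B3LYP-D3(BJ)/def2-SVP in the gas phase. How large is the shift against the geometry's own level? In electronic energy in the gas phase, the change from B3LYP-D3(BJ)/def2-SVP to M06-2X/6-31G(d)//B3LYP-D3(BJ)/def2-SVP raises the barrier, counted from the separated molecules, by 3.0 kcal/mol.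

What of M06-2X/6-311+G(d,p)? Here the step has a barrier that comes to 13.3 kcal/mol above the separated molecules, in electronic energy at M06-2X/6-311+G(d,p)//B3LYP-D3(BJ)/def2-SVP in the gas phase, and with it a reaction energy of -14.5 kcal/mol between the separate, relaxed molecules of the two sides, in electronic energy at M06-2X/6-311+G(d,p)//B3LYP-D3(BJ)/def2-SVP in the gas phase. And the shift at this level? In electronic energy in the gas phase, the change from B3LYP-D3(BJ)/def2-SVP to M06-2X/6-311+G(d,p)//B3LYP-D3(BJ)/def2-SVP raises the barrier, counted from the separated molecules, by 5.3 kcal/mol.

The next level is ωB97X-D/def2-SVP. The step now has a barrier that comes to 10.5 kcal/mol above the separated molecules, in electronic energy at ωB97X-D/def2-SVP//B3LYP-D3(BJ)/def2-SVP in the gas phase, and with it a reaction energy of -18.7 kcal/mol between the separate, relaxed molecules of the two sides, in electronic energy at ωB97X-D/def2-SVP//B3LYP-D3(BJ)/def2-SVP in the gas phase. What shift belongs to this level? In electronic energy in the gas phase, the change from B3LYP-D3(BJ)/def2-SVP to ωB97X-D/def2-SVP//B3LYP-D3(BJ)/def2-SVP raises the barrier, counted from the separated molecules, by 2.5 kcal/mol.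

The remaining level is ωB97X-D/6-311+G(d,p). There the step has a barrier that comes to 12.3 kcal/mol above the separated molecules, in electronic energy at ωB97X-D/6-311+G(d,p)//B3LYP-D3(BJ)/def2-SVP in the gas phase, and with it a reaction energy of -15.9 kcal/mol between the separate, relaxed molecules of the two sides, in electronic energy at ωB97X-D/6-311+G(d,p)//B3LYP-D3(BJ)/def2-SVP in the gas phase. And the last shift? In electronic energy in the gas phase, the change from B3LYP-D3(BJ)/def2-SVP to ωB97X-D/6-311+G(d,p)//B3LYP-D3(BJ)/def2-SVP raises the barrier, counted from the separated molecules, by 4.3 kcal/mol.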